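`Clc1cccc([C@H:6]2[CH2:7][C@H:2]3[CH:4]=[CH:1][C@@H:9]2[CH:10]=[CH:3]3)c1`

How does the barrier of this fragmentation respond when the group on C6 changes from cyanomethyl to 3-chlorophenyl?

Let us begin with the drawings and read them slowly. Here is the 3-chlorophenyl member: `Clc1cccc([C@H:6]2[CH2:7][C@H:2]3[CH:4]=[CH:1][C@@H:9]2[CH:10]=[CH:3]3)c1>>Clc1cccc([CH:6]=[CH2:7])c1.[cH:2]1[cH:4][cH:1][cH:9][cH:10][cH:3]1`. And here is the cyanomethyl member: `N#CC[C@@H:6]1[CH2:7][C@H:2]2[CH:4]=[CH:1][C@@H:9]1[CH:10]=[CH:3]2>>N#CC[CH:6]=[CH2:7].[cH:2]1[cH:4][cH:1][cH:9][cH:10][cH:3]1`. In both reactants the varied group stands on C6. In the 3-chlorophenyl member a ring carbon is bonded straight to C6. In the cyanomethyl member a methylene carbon is bonded to C6, and the cyano group hangs on that methylene carbon. C7, next to C6, is a methylene carbon in both. The two reactants differ in that one group and in nothing else.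

Both drawings break the same two bonds, C2-C7 and C9-C6. C6 and C7 leave in the alkene of each product, and the six remaining carbons leave as benzene. The change therefore sits on an atom whose bond breaks.

The forecaster reasoned that the ring on C6 would conjugate with the forming C6-C7 double bond and stabilise the transition state. The forecaster reasoned that the methylene carbon of the cyanomethyl group would keep the cyano group one bond too far away for that conjugation. The forecaster expected the 3-chlorophenyl member to have the lower barrier, and it judged that the conjugative stabilisation would set the size of the gap.

Here the level is ωB97M-V/def2-TZVP//B3LYP-D3(BJ)/def2-SVP in the gas phase, energies are told in electronic energy and a barrier is measured from the reactant at its lowest located minimum, save where something else is named. On the direction of the effect, the blind forecast that the 3-chlorophenyl member would have the lower barrier holds: the barrier in electronic energy above the reactant at its lowest located minimum at ωB97M-V/def2-TZVP//B3LYP-D3(BJ)/def2-SVP in the gas phase for the 3-chlorophenyl member, 31.8 kcal/mol, is lower than that for the cyanomethyl member, 35.6 kcal/mol. The blind forecast of 3.0 kcal/mol for the gap by which the 3-chlorophenyl member would lie below the other, both barriers taken in electronic energy above the reactant at its lowest located minimum at ωB97M-V/def2-TZVP//B3LYP-D3(BJ)/def2-SVP in the gas phase, came out 0.8 kcal/mol too small, which counts as a hit. Written as one difference, the barrier in electronic energy above the reactant at its lowest located minimum at ωB97M-V/def2-TZVP//B3LYP-D3(BJ)/def2-SVP in the gas phase of the 3-chlorophenyl member lies 3.8 kcal/mol below that of the cyanomethyl member.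

Now we can look at each transition state, one breaking bond at a time. The group stands on C6. The bond to ask about next is C9-C6. C9-C6 at the transition state of the 3-chlorophenyl member, 2.27 Å, is longer than that bond at the transition state of the cyanomethyl member, 2.14 Å. The other breaking bond, C2-C7, ends on C7, the methylene carbon next to C6. C2-C7 at the transition state of the 3-chlorophenyl member, 1.94 Å, is shorter than that bond at the transition state of the cyanomethyl member, 2.06 Å.

Next, how far has each bond come? The bond orders are of Wiberg's kind, in the IAO basis, at B3LYP-D3(BJ)/def2-SVP. C9-C6 is further along than C2-C7 at the transition state of the 3-chlorophenyl member, and C9-C6 and C2-C7 are about equally far along at the transition state of the cyanomethyl member. How evenly do the two breaking bonds change in each member? The synchronicity at the transition state of the cyanomethyl member, 0.96, is larger than that at the transition state of the 3-chlorophenyl member, 0.81. And how far have they come on average? The mean share of their change in bond order that the two breaking bonds have made at the transition state of the cyanomethyl member, 49%, and that at the transition state of the 3-chlorophenyl member, 50%, are about the same. Where on the path does each saddle point stand? The transition state is central in both members.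

Where does each step end, once the two products are apart? The reaction energy in electronic energy between the separate, relaxed molecules of the two sides at ωB97M-V/def2-TZVP//B3LYP-D3(BJ)/def2-SVP in the gas phase for the cyanomethyl member, 0.6 kcal/mol, is higher than that for the 3-chlorophenyl member, -2.7 kcal/mol.

Does the C9-C6 distance at the transition state go along with the barrier in this pair?

In this pair the lower barrier in electronic energy above the reactant at its lowest located minimum at ωB97M-V/def2-TZVP//B3LYP-D3(BJ)/def2-SVP in the gas phase goes with the longer C9-C6 distance at the transition state.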